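Student: Which bonds change in `C1(/c2ccc(cc2CC1)-c1cn(C)nc1-c1ccnc([c:1]1)OC[CH:9]=[CH2:5])=N\O>>c1(c(cn(n1)C)-c1cc2c(cc1)/C(=N/O)CC2)-c1ccnc2[c:1]1[C@@H:9]([CH2:5])CO2`, and what is the barrier?

Tutor: One new bond has to be made, C9-C1, and no bond is drawn as breaking outright. C1 is a carbon of the pyridine ring, and it carries the unpaired electron in the reactant. One neighbour of C1 holds the oxygen of the allyl ether, and the other holds a methylpyrazole ring. C9 is the inner carbon of the allyl double bond, joined through a methylene group to that oxygen, and C5 is the terminal carbon. In the product, C5-C9 turns into a single bond, and C5 carries the unpaired electron. The oxygen, its methylene group, C9, C1 and the ring carbon between them make up the new ring.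

The reaction is a five-membered ring closure by an aryl radical onto an allyl group.

Two questions about geometry come next. How close do C9 and C1 have to come at the saddle point, and how much of the double bond's length has changed there? The reactant has C5-C9 measuring 1.32 Å at the reactant end of the path. The transition state has C9-C1 at 2.28 Å in the transition state and a C5-C9 distance of 1.35 Å in the transition state. The product has C9-C1 of length 1.52 Å at the path's end and a C5-C9 distance of 1.48 Å at the path's product end.

Now for the energy of the step. Here, the scale is gas-phase free energy (Grimme's treatment of low modes, 1 atm and 298 K), from the starting minimum. Both energies and geometries rest on a neural network potential, OrbMol v2. How high is the climb to that transition state? The computation yields a 3.8 kcal/mol barrier for this ring closure. And where does the step finish? The closure comes with a -29.6 kcal/mol reaction energy, between the path's two minima. The path began from a single initial conformer. The potential stands in for ωB97M-V with def2-TZVPD.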